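`F[C:4]Cl.C[SiH:2](C)c1cc(F)cc(F)c1`

I start with what is drawn. C4 carries one fluorine and one chlorine and nothing else. It has no hydrogen. Si2 has four neighbours: two methyl carbons, a ring carbon and H2. The ring has six carbons, and two of them bear fluorine. Each of those two carbons has one ring carbon between it and the carbon attached to Si2. H2 is the only hydrogen on Si2. That is my inventory, and I commit to it.

Now I write the whole thing out: `F[C:4]Cl.C[SiH:2](C)c1cc(F)cc(F)c1>>C[Si:2](C)(c1cc(F)cc(F)c1)[C@@H:4](F)Cl`. On the left stand two separate molecules. On the right stands one. The step drawn here, read from left to right, is an insertion of a singlet carbene into the Si-H bond of a hydrosilane.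

I read the changes off the two sides. Two bonds form: C4-Si2 and C4-H2. One bond breaks: Si2-H2. So H2 leaves Si2 and is bonded to C4 on the right. Si2 still has four neighbours on the right, with C4 in the place of H2. C4 has four neighbours there as well: Si2, the former H2, the fluorine and the chlorine. The two methyl groups and the ring keep their bonds to Si2. The fluorine and the chlorine keep theirs to C4. That settles the list of bonds, and I move on to the calculation.

Here the level is B3LYP-D3(BJ)/def2-SVP in the gas phase, energies are told in electronic energy and a barrier is measured from the complex of the two partners, save where something else is named. Bond orders are Wiberg bond orders in the IAO basis and charges are IAO charges. Along the path the bonds change in one stage.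

In the computed path I fix on the three atoms C4, Si2 and H2. At 2% of the stretch of the path in which the bonds change, the electronic energy at B3LYP-D3(BJ)/def2-SVP in the gas phase is 3.6 kcal/mol above the complex of the two partners, with C4-Si2 at 3.06 Å (bond order 0.05), C4-H2 at 2.34 Å (0.04), Si2-H2 at 1.50 Å (0.87).

Where does the transition state lie? The transition state is reached at 65% of the stretch of the path in which the bonds change.

How high is that point? In the calculation, the climb comes out as a barrier of 8.8 kcal/mol above the complex of the two partners, in electronic energy at B3LYP-D3(BJ)/def2-SVP in the gas phase. Beside it stands a barrier of 8.8 kcal/mol above the complex of the two partners, in electronic energy at ωB97M-V/def2-TZVP//B3LYP-D3(BJ)/def2-SVP in the gas phase.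

How far have the bond changes come there? Judged by how far the bond changes have come at the transition state, 36% on average (under 40% early, over 60% late), the transition state is early; the per cent of the stretch says where it lies on the way, which is another measure.

And how do Si2-H2 and C4-H2 stand against each other at that point? Si2-H2 and C4-H2 are about equally far along at the transition state.

I keep going along the path and look again at C4, Si2 and H2. At 100% of the stretch of the path in which the bonds change, the electronic energy at B3LYP-D3(BJ)/def2-SVP in the gas phase is 26.2 kcal/mol below the complex of the two partners, with C4-Si2 at 2.01 Å (bond order 0.75), C4-H2 at 1.12 Å (0.91), Si2-H2 at 2.15 Å (0.03).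

From the point at 100% of that stretch the energy has 41.8 kcal/mol yet to fall to the minimum at the product end of the path. For the whole step I have a -68.0 kcal/mol reaction energy between the minima at the two ends of the path, in electronic energy at B3LYP-D3(BJ)/def2-SVP in the gas phase.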